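`[H]/N=[CH:4]\[CH2:1][CH:7](N)[NH2:3]`

C7 carries two amino groups, one of them N3, and C1, a methylene group, links C7 to C4, the carbon of an imine whose nitrogen bears one hydrogen: `[H]/N=[CH:4]\[CH2:1][CH:7](N)[NH2:3]>>N[CH:7]=[CH2:1].[H]/N=[CH:4]\[NH2:3]`. The steps classed with this one are steps that start from one molecule, taken from two public data sets and computed anew; they share one pattern of bonds with it: a carbon-nitrogen bond forms, a carbon-carbon bond breaks, a carbon-nitrogen bond breaks and a carbon-carbon single bond becomes a double bond. In the steps of one class the same bonds change and the same ones share an atom; the members have at most 10 non-hydrogen atoms. The reactant is a single open-chain molecule of three carbons and three nitrogens. Besides its two amino groups, C7 bears one hydrogen. C4 also bears one hydrogen, and its double bond goes to the imine nitrogen. In the drawing, N3 and C4 stand apart, with C7 and C1 lying between them on the chain. Of the two amino groups on C7, N3 is the one that takes part in a bond change. In the step, N3-C4 forms, C1-C4 breaks, C7-N3 breaks and C7-C1 rises to a double bond. At the saddle point the reacting atoms N3, C4, C1 and C7 form a ring of four atoms. The one molecule gives two, the enamine `[CH2:1]=[CH:7]N` and the amidine `[H]/N=[CH:4]\[NH2:3]`. In the enamine, C7 now bears one amino group and is double-bonded to C1, a methylene end. In the amidine, C4 bears N3 as an amino group beside its imine nitrogen. Both barriers are electronic energies in the gas phase, counted from the minimum at the reactant end of the path, on geometries from B3LYP-D3(BJ)/def2-SVP. 62.1 kcal/mol at B3LYP/def2-SVP, 61.7 kcal/mol at B3LYP-D3(BJ)/def2-SVP: this step's barrier moves by -0.4 kcal/mol between the two. For that change the class's median is -0.5 kcal/mol over 419 steps computed alike; eight of ten lie between -1.5 kcal/mol and +0.1 kcal/mol; this step lies inside that span. The class's median move is small, -0.5 kcal/mol, so it is the allowance that counts; what carries over to a next step computed alike is the barrier at B3LYP/def2-SVP plus the class's median, with an allowance of 1.0 kcal/mol, as an estimate of the barrier at B3LYP-D3(BJ)/def2-SVP: in the class itself that held for eight of ten or more of the steps. This step's own barriers, 62.1 kcal/mol at B3LYP/def2-SVP and 61.7 kcal/mol at B3LYP-D3(BJ)/def2-SVP, differ by 0.4 kcal/mol; with the median added the sum reads 61.6 kcal/mol and misses by 0.1 kcal/mol: within the allowance. The 419 steps counted include this step.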